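How far does the barrier of this step differ from one level of theory to another?

Let us begin with the molecules as drawn. In `O=[C:1]=[CH:3]Cl`, C1 carries a doubly bonded oxygen and is double-bonded to C3, and C3 carries one chlorine and one hydrogen. In `FC(F)(F)c1cccc([CH:7]=[O:6])c1`, C7 is the carbonyl carbon, double-bonded to O6, and it sits on a benzene ring that has a trifluoromethyl group in the meta position.

The step drawn here, read from left to right, is a [2+2] cycloaddition of a ketene with a carbonyl compound to a beta-lactone.

Read across to `O=[C:1]1[C@H:3](Cl)[C@@H:7](c2cccc(C(F)(F)F)c2)[O:6]1`. C3-C7 forms and C1-O6 forms, while C3-C1 drops to a single bond and C7-O6 drops to a single bond. The product as drawn holds a four-membered ring.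

The saddle point and the minima on both sides were optimised at B3LYP-D3(BJ)/def2-SVP, and each further level is a single point on those structures. So two questions are open. How high is the barrier where the structures were found? And what does each further level give for this saddle point?

Energies are given in electronic energy at B3LYP-D3(BJ)/def2-SVP in the gas phase, unless something else is named, and a barrier is counted from the separated molecules. The calculation arrives at a 9.8 kcal/mol barrier in electronic energy above the separated molecules at B3LYP-D3(BJ)/def2-SVP in the gas phase. For the reaction as a whole it gives a -33.1 kcal/mol reaction energy in electronic energy between the separate, relaxed molecules of the two sides at B3LYP-D3(BJ)/def2-SVP in the gas phase.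

Now keep the basis set for a moment. The next single point yields a 14.2 kcal/mol barrier in electronic energy above the separated molecules at B3LYP/def2-SVP//B3LYP-D3(BJ)/def2-SVP in the gas phase. Its partner for the reaction is a -27.8 kcal/mol reaction energy in electronic energy between the separate, relaxed molecules of the two sides at B3LYP/def2-SVP//B3LYP-D3(BJ)/def2-SVP in the gas phase. Set against B3LYP-D3(BJ)/def2-SVP, B3LYP/def2-SVP//B3LYP-D3(BJ)/def2-SVP raises the barrier, counted from the separated molecules, by 4.4 kcal/mol, both in electronic energy in the gas phase.

What about another basis set? Here we meet an 8.9 kcal/mol barrier in electronic energy above the separated molecules at B3LYP-D3(BJ)/6-31G(d)//B3LYP-D3(BJ)/def2-SVP in the gas phase. The reaction comes out with a -34.2 kcal/mol reaction energy in electronic energy between the separate, relaxed molecules of the two sides at B3LYP-D3(BJ)/6-31G(d)//B3LYP-D3(BJ)/def2-SVP in the gas phase. Set against B3LYP-D3(BJ)/def2-SVP, B3LYP-D3(BJ)/6-31G(d)//B3LYP-D3(BJ)/def2-SVP moves the barrier, counted from the separated molecules, by 0.9 kcal/mol, which counts as about the same, both in electronic energy in the gas phase.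

Two further levels remain, each back on the original basis set. One of them brings an 8.2 kcal/mol barrier in electronic energy above the separated molecules at PBE0-D3(BJ)/def2-SVP//B3LYP-D3(BJ)/def2-SVP in the gas phase. Beside it stands a -41.3 kcal/mol reaction energy in electronic energy between the separate, relaxed molecules of the two sides at PBE0-D3(BJ)/def2-SVP//B3LYP-D3(BJ)/def2-SVP in the gas phase. Set against B3LYP-D3(BJ)/def2-SVP, PBE0-D3(BJ)/def2-SVP//B3LYP-D3(BJ)/def2-SVP lowers the barrier, counted from the separated molecules, by 1.7 kcal/mol, both in electronic energy in the gas phase.

The last single point provides a 15.3 kcal/mol barrier in electronic energy above the separated molecules at ωB97X-D/def2-SVP//B3LYP-D3(BJ)/def2-SVP in the gas phase. For the reaction it provides a -38.3 kcal/mol reaction energy in electronic energy between the separate, relaxed molecules of the two sides at ωB97X-D/def2-SVP//B3LYP-D3(BJ)/def2-SVP in the gas phase. Set against B3LYP-D3(BJ)/def2-SVP, ωB97X-D/def2-SVP//B3LYP-D3(BJ)/def2-SVP raises the barrier, counted from the separated molecules, by 5.4 kcal/mol, both in electronic energy in the gas phase.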